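The drawing comes straight from the two starting molecules: `CC(=O)[CH:2]=[N+:1]=[N-:9].COC[C:6](C)=[S:8]>>COC[C@@:6]1(C)[N:9]=[N:1][C@H:2](C(C)=O)[S:8]1`. C2 carries one hydrogen and a methyl ketone group, and it is bonded to N1, which in turn is bonded to the end nitrogen N9. N1 has the formal plus charge and N9 the formal minus charge. On the other side, C6 carries a methyl group and a methoxymethyl group, and it is double-bonded to S8. Partner A is `CC(=O)[CH:2]=[N+:1]=[N-:9]`, which bears N1, C2 and N9, and partner B is `COC[C:6](C)=[S:8]`, which bears C6 and S8.

The step drawn here, read from left to right, is a 1,3-dipolar cycloaddition of a diazo compound to a thiocarbonyl group.

Two bonds have to form, C2-S8 and N9-C6, and that closes a ring of five atoms: C6, N9, N1, C2 and S8. C2-N1 and S8-C6 each drop to a single bond. Do the two new bonds close at one time, or does one close ahead of the other? Which partner gives electrons, what does it cost to bend each one into shape, and how high is the climb? Where does the step end?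

At the saddle point the reacting atoms form a ring of five atoms, and the ketone group on C2 is s-cis. The optimised structure has C2-S8 at 2.44 Å and N9-C6 at 2.14 Å at the transition state. The finished ring has C2-S8 measuring 1.84 Å at the product end of the path and N9-C6 measuring 1.48 Å.

By bond order is meant the Wiberg bond order in the IAO basis, by charge the IAO charge, at B3LYP-D3(BJ)/def2-SVP. How far has each new bond come? Here, the bond order of C2-S8 at the transition state, 0.34, and that of N9-C6, 0.36, are about the same. At the transition state, N9-C6 and C2-S8 are about equally far along. The two forming bonds have made 36% of their change in bond order on average at the transition state, and the saddle point is early. Along the path C2-S8 and N9-C6 change together. The bonds already present stand at a bond order of 1.29 for C2-N1 at the transition state, a bond order of 1.46 for S8-C6 and a bond order of 2.26 for N1-N9.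

As for who gives electrons, partner A has given up 0.11 e of charge at the transition state, and partner B has taken up 0.11 e of charge at the transition state.

Now the cost. What follows is electronic energy at ωB97M-V/def2-TZVP on geometries from B3LYP-D3(BJ)/def2-SVP in the gas phase wherever nothing else is named, with each barrier counted from the complex of the two partners. For bending the two molecules into shape, the electronic distortion energy of partner B at B3LYP-D3(BJ)/def2-SVP in the gas phase, 7.1 kcal/mol, is smaller than that of partner A, 18.4 kcal/mol. The 18.4 kcal/mol of electronic energy to distort partner A, the 7.1 kcal/mol of electronic energy to distort partner B and the electronic interaction energy of -20.8 kcal/mol between them add up to the barrier of 4.7 kcal/mol in electronic energy above the separated molecules at B3LYP-D3(BJ)/def2-SVP in the gas phase.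

For the height of the step, the calculation gives a 16.8 kcal/mol barrier in electronic energy above the complex of the two partners at ωB97M-V/def2-TZVP//B3LYP-D3(BJ)/def2-SVP in the gas phase. The step ends with a -18.3 kcal/mol reaction energy in electronic energy between the minima at the two ends of the path at ωB97M-V/def2-TZVP//B3LYP-D3(BJ)/def2-SVP in the gas phase.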